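The path starts at the reactant end, where every bond still stands as drawn on the left of this scheme: `[CH:2]#[N+:5][S-:4].CC/[CH:8]=[CH:9]/C=O>>CC[C@H:8]1[S:4][N:5]=[CH:2][C@@H:9]1C=O`. The step drawn here, read from left to right, is a 1,3-dipolar cycloaddition of a nitrile sulfide to an alkene. The nitrile sulfide `[CH:2]#[N+:5][S-:4]` is a chain of three heavy atoms. C2 bears one hydrogen and is joined by a triple bond to N5, and N5 is joined by a single bond to S4. N5 carries the formal positive charge and S4 the formal negative charge, and the two ends of the chain, C2 and S4, are the atoms that react. The alkene `CC/[CH:8]=[CH:9]/C=O` is an open carbon chain that ends in an aldehyde group. Its reacting atoms are the two carbons of the carbon-carbon double bond, C8 and C9, each with one hydrogen. C8 bears an ethyl group. C9 bears a formyl group, so the carbon-carbon double bond stands directly beside the carbon-oxygen double bond. As drawn, the ethyl and formyl groups are trans across the double bond.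

Two bonds form between the molecules: C2-C9 joins the carbon end of the chain to the carbon bearing the formyl group, and S4-C8 joins the sulfur end to the carbon bearing the ethyl group. In the same step, C2-N5 drops to a double bond and C9-C8 drops to a single bond. The nitrogen-sulfur bond stays a single bond, and the formyl and ethyl groups come through as drawn. The product `CC[C@H:8]1[S:4][N:5]=[CH:2][C@@H:9]1C=O` carries neither formal charge. Its ring runs from C8 through S4, N5, C2 and C9 back to C8, so a five-membered ring closes, with sulfur and nitrogen as neighbours. In that ring, C2 keeps its hydrogen and has a double bond to N5. C9 now has four different neighbours: C2, C8, the formyl carbon and a hydrogen. C8 likewise has four different neighbours: S4, C9, the first carbon of the ethyl group and a hydrogen. Both C8 and C9 are drawn as stereocentres.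

Energies are electronic, at B3LYP-D3(BJ)/def2-SVP in the gas phase, counted from the complex of the two partners; how far a bond has come means the share made of its change in Wiberg bond order between the path's two ends. The barrier comes to 12.0 kcal/mol, the reaction energy to -30.8 kcal/mol. At the saddle point C2-C9 measures 2.24 Å (bond order 0.26) and S4-C8 measures 2.74 Å (bond order 0.28). On the mean the two forming bonds have come 28% of their way at the saddle point; the 410 steps of its class computed alike show a median of 27%, eight of ten between 22% and 32%: this step lies inside that span. Halved at the median of their reaction energies, -33.6 kcal/mol, these steps show a median of 26% at the saddle points of the more downhill half and of 29% in the other half: in this class the bonds have come less far at the saddle points of the more downhill steps; this step is of the less downhill half. Three classes computed alike, in the order of their median reaction energies, each with that median and with the median of how far the bonds have come at its saddle points: this step's own class, 410 steps: -33.6 kcal/mol, 27%; 53 steps of the kind a [2+2] cycloaddition of a ketene with an alkene to a cyclobutanone: -28.4 kcal/mol, 41%; 54 steps of the kind an ester pyrolysis (syn elimination of an acid from a carboxylic or carbonic ester): +9.6 kcal/mol, 53%. Eight of ten or more of the steps of this step's class keep within 5 points of its median; allow for as much on a next step of the class; less far the more downhill that next step is. B3LYP-D3(BJ)/def2-SVP puts this step's reaction energy too high: on the same geometries ωB97M-V/def2-TZVP gives -41.1 kcal/mol. At ωB97M-V/def2-TZVP the median reaction energy for this step's class would be about -44 kcal/mol in place of -33.6 kcal/mol.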